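Start from the drawing: `C[C:2](=[CH2:5])[CH2:9][O:6][S@@:3](=O)C(F)F>>C[C:2]([CH2:5][S:3](=O)(C(F)F)=[O:6])=[CH2:9]`. On the left, C2 carries a methyl group and stands between two methylene ends: C5, joined to it by a double bond, and C9, joined to it by a single bond and bearing O6. O6 is bonded to S3, which also holds a doubly bonded oxygen and a difluoromethyl group.

As drawn, from left to right, this step is a [2,3] rearrangement of an allyl sulfinate to an allyl sulfone.

Which bonds have to change? C5-S3 forms and C9-O6 breaks. The drawn product also shows that C2-C9 rises to a double bond, C5-C2 drops to a single bond and O6-S3 rises to a double bond. The reacting atoms C5, C2, C9, O6 and S3 form a ring of five atoms at the saddle point.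

Does an intermediate stand between the two ends, or does one saddle point carry the whole change? Along the path the bonds change in one stage.

How long are the two bonds at that saddle point? The optimised structure has 2.55 Å for C5-S3 and 2.13 Å for C9-O6 at the transition state. The ends of the path supply the comparison: C9-O6 at 1.44 Å at the reactant end of the path and C5-S3 at 1.83 Å at the product end of the path.

How far has each bond come, and which one moves first? By bond order is meant the Wiberg bond order in the IAO basis, by charge the IAO charge, at B3LYP-D3(BJ)/def2-SVP. Measured this way, C9-O6 stands at 67% of its change in bond order at the transition state, and C5-S3 stands at 27% of its change in bond order. As for the sequence, along the path C9-O6 changes before C5-S3.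

Where between reactant and product does the saddle point lie? This is a central transition state: on average the two forming and breaking bonds stand at 47% of their change in bond order at the transition state.

Where does charge go as the carbon-oxygen bond breaks? The calculation places -0.57 e on O6 at the reactant end of the path and -0.77 e on O6 at the transition state. For the sulfur atom, the same two points show 1.20 e on S3 at the reactant end of the path and 1.40 e on S3 at the transition state.

How high is the climb to this saddle point? Here the level is ωB97M-V/def2-TZVP//B3LYP-D3(BJ)/def2-SVP in the gas phase, energies are told in free energy (low modes after Grimme, 1 atm) and a barrier is measured from the reactant at its lowest located minimum, save where something else is named. The computed climb comes out as a barrier of 35.6 kcal/mol above the reactant at its lowest located minimum, in free energy (low modes after Grimme, 1 atm) at ωB97M-V/def2-TZVP//B3LYP-D3(BJ)/def2-SVP in the gas phase.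

Does a continuum around the molecule alter the picture? At B3LYP-D3(BJ)/def2-SVP, in electronic energy, the SMD (solvation model based on density) continuum model of acetonitrile in place of the gas phase lowers the barrier, counted from the reactant at its lowest located minimum, by 3.9 kcal/mol.

Where does the step end? It ends at `C=C(C)CS(=O)(=O)C(F)F`, with a reaction energy that comes to -7.8 kcal/mol between the reactant and the product, each at its lowest located minimum, in free energy (low modes after Grimme, 1 atm) at ωB97M-V/def2-TZVP//B3LYP-D3(BJ)/def2-SVP in the gas phase.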